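`C/[CH:5]=[N:9]\[C:8](=O)/[C:2](C)=[N:6]\[H]>>C[C:2]#[N:6].C[CH2:5][N:9]=[C:8]=O`

Is it the carbon of the ethylidene group whose charge changes the most toward negative on the way to the transition state?

As drawn, the starting material is one chain: an imine bearing a hydrogen on nitrogen, a carbonyl carbon beside it, and an ethylidene imine on the other side of that carbonyl. It splits into acetonitrile and ethyl isocyanate. C5-H6 forms, while N6-H6 and C8-C2 break, and the reacting atoms make a ring of six at the transition state.

For the nitrile and the isocyanate, at the product end of the path the product molecules lie side by side in one complex.

In e, and in the order reactant end of the path, transition state, product end, the named atoms bear these IAO charges, at B3LYP-D3(BJ)/def2-SVP: H6 0.24, 0.20, 0.15; N6 -0.40, -0.26, -0.27; C2 0.14, 0.12, 0.16; C8 0.39, 0.39, 0.49; N9 -0.28, -0.24, -0.29; C5 0.10, -0.07, -0.11.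

C5 is the carbon of the ethylidene group, with a methyl group on one side and the imine nitrogen N9 on the other, and on the way to the transition state C5 has become more negative by 0.17 e: the largest such shift among the named atoms. N6 is the nitrogen of the other imine, the atom that holds H6 in the starting chain and becomes the nitrile nitrogen, and the largest shift toward positive charge among the named atoms on the way to the transition state is N6's: 0.14 e. Taken together, the named atoms bear less charge, whatever its sign, at the transition state than at either end of the path.

Again reactant end, transition state, product end of the path: the Wiberg orders (IAO basis, at B3LYP-D3(BJ)/def2-SVP) of the bonds that change: C5-H6 0.00, 0.41, 0.93; N6-H6 0.89, 0.49, 0.00; C8-C2 0.95, 0.40, 0.00; C2-N6 1.92, 2.31, 2.87; C8-N9 1.09, 1.66, 2.05; C5-N9 1.87, 1.28, 0.98.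

The synchronicity at the transition state is 0.91: it is counted only over the bonds that form or break (C5-H6, N6-H6 and C8-C2), not over those that only change their order, and 1 would mean that all of them have gone through the same share of their change in bond order. Added up over the changing bonds that end at one atom, the Wiberg orders at the reactant end of the path, at the transition state and at the product end come to: C5 (C5-H6 and C5-N9): 1.87, 1.69, 1.91, lowest at the transition state; N6 (N6-H6 and C2-N6): 2.81, 2.80, 2.87, the same within 0.10 at all three.

For the fragmentation of this acyl imine chain into nitrile and isocyanate the calculation gives a 41.4 kcal/mol barrier in electronic energy above the minimum at the reactant end of the path at ωB97M-V/def2-TZVP//B3LYP-D3(BJ)/def2-SVP in the gas phase.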